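What has to happen to the bonds in this reaction, and how high is its barrier: `CO[C:2]1=[N:5][C@H:1](OC(C)=O)[CH2:4]1>>CO[C:2](/[N:5]=[CH:1]/OC(C)=O)=[CH2:4]`?

One bond has to be broken: C4-C1 breaks. Three others change their order: C4-C2 rises to a double bond, N5-C1 rises to a double bond, and C2-N5 drops to a single bond.

As drawn, from left to right, this step is a four-electron ring opening of a 1-azetine.

Take the reactant atom by atom. It holds a four-membered ring of three carbons and one nitrogen, and going round it you meet C1, N5, C2 and C4. The ring has one double bond, the one between C2 and N5. C2 bears a methoxy group through its oxygen, so C2 has three neighbours: N5, C4 and that oxygen. N5 carries nothing beyond its two ring neighbours. C4 is a methylene carbon with two hydrogens, lying between C2 and C1. C1 is the stereocentre of the ring: it bears one hydrogen and an acetoxy group, an ester joined through its single-bonded oxygen to C1, with a carbonyl carbon and a methyl group beyond that oxygen. Neither structure carries a formal charge.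

Of the four ring bonds, one is lost, C4-C1, and the other three remain as links between the same atoms. The methoxy group, the acetoxy group and the hydrogens stay outside the list of changing bonds.

The product is an open chain with its two new double bonds joined through C2-N5: a terminal methylene at C4, the methoxy group on C2, and on C1 the acetoxy group and one hydrogen, with C1 having ceased to be a stereocentre.

The geometries come from B3LYP-D3(BJ)/def2-SVP; the barriers, electronic energies in the gas phase, count from the reactant at its lowest located minimum. Between B3LYP/def2-SVP and B3LYP-D3(BJ)/def2-SVP this step's barrier moves by -0.2 kcal/mol: from 29.6 kcal/mol to 29.4 kcal/mol. Eight of ten of the 328 steps of its class computed alike show a move between -1.3 kcal/mol and +0.3 kcal/mol, with a median of -0.3 kcal/mol: this step lies inside that span. Between B3LYP/def2-SVP and B3LYP-D3(BJ)/def2-SVP the class's median move is small, -0.3 kcal/mol: on a next step of this class computed alike it is the allowance that counts: 1.0 kcal/mol around the barrier at B3LYP/def2-SVP with the median added, as in eight of ten or more of these steps. Held against this step: the sum, 29.3 kcal/mol, lies 0.1 kcal/mol from the barrier at B3LYP-D3(BJ)/def2-SVP, 29.4 kcal/mol: inside the allowance.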